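Which bonds have to be broken, and which have to change their order, in `FC(F)(F)[C:9]1=[CH:1][C@@H:6](c2ccccc2)[N:5]=[N:4][CH2:7]1>>FC(F)(F)[C:9](/[CH:1]=[CH:6]\c1ccccc1)=[CH2:7].[N:5]#[N:4]`? C6-N5 breaks and C7-N4 breaks. No bond joins two atoms that were unbonded in the reactant.

As drawn, from left to right, this step is a retro-Diels-Alder loss of dinitrogen from a 3,6-dihydropyridazine to a diene.

What is the starting molecule? Its core is a single ring of six atoms, and its labelled form is `FC(F)(F)[C:9]1=[CH:1][C@@H:6](c2ccccc2)[N:5]=[N:4][CH2:7]1`. Walking round it from C9, one meets C1, C6, N5, N4 and C7, and then C9 again. The ring holds two double bonds as drawn, one between C9 and C1 and one between N4 and N5. The two nitrogen atoms sit side by side, each with one bond to a ring carbon.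

What leaves the ring? The pair N4 and N5 departs as `N#N`. Its two atoms are joined by a double bond in the ring and by a triple bond in the small product. Neither nitrogen carries a substituent on either side of the arrow.

What remains of the ring? Four carbon atoms stay linked in an open chain, in the order C7, C9, C1, C6, and they make up `FC(F)(F)[C:9](/[CH:1]=[CH:6]\c1ccccc1)=[CH2:7]`. C6-C1 rises to a double bond. C9-C7 rises to a double bond. C1-C9 drops to a single bond. The one carbon-carbon double bond of the ring, drawn in the middle of this chain, thus gives way to two double bonds at its two ends.

What do the reacting carbons carry? C6 bears the phenyl group and one hydrogen, and it is a stereocentre in the ring as drawn. C7 is a methylene carbon on both sides of the arrow, and in the diene it stands as the open methylene end. C9 bears the trifluoromethyl group, and it is the neighbour of both C7 and C1. C1 bears one hydrogen. In the diene as drawn, C9 and the phenyl group stand cis across C1-C6.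

How far along its path does the saddle point of this step lie?

How far a bond has come means the share that it has made of its change in Wiberg bond order between the path's two ends; energies are electronic, at B3LYP-D3(BJ)/def2-SVP, in the gas phase, counted from the minimum at the reactant end of the path. 8.9 kcal/mol is the barrier, -33.2 kcal/mol the reaction energy. The saddle point has C6-N5 at 2.00 Å (bond order 0.48) and C7-N4 at 1.69 Å (bond order 0.69). 38%: so far, on the mean, the two breaking bonds have come at the saddle point; over 274 steps of the class, computed alike, the median is 38%, and the middle eight tenths run from 35% to 41%: this step lies inside that span. Cut in two at their median reaction energy, -31.5 kcal/mol, these steps stand so: the more downhill half has its saddle points at a median of 38%, the other half at 39%: within a point of each other: in this class the two halves do not part; this step is of the more downhill half. Its class beside two others computed alike, in the order of their median reaction energies; each gives that median and the median of how far the bonds have come at the saddle points: this step's class, 274 steps: -31.5 kcal/mol, 38%; a four-electron ring opening of a 2H-oxete, 209 steps: -27.6 kcal/mol, 48%; a [1,5]-sigmatropic hydrogen shift, 508 steps: -3.4 kcal/mol, 49%. In this step's class the bonds have come within 3 points of the class's median in eight of ten or more of the steps: so much to allow for on a next step of the class.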